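Look at the reaction on the board: `CN(C)C(=O)[CH:5]=[N+:3]=[N-:1].FC(F)C[C:4]#[CH:9]>>CN(C)C(=O)[C@@H:5]1[N:3]=[N:1][C:4](CC(F)F)=[CH:9]1`. The step drawn here, read from left to right, is a 1,3-dipolar cycloaddition of a diazo compound to an alkyne.

Which bonds have to be made, and which broken? C5-C9 forms and N1-C4 forms, and as drawn no bond breaks. C5-N3 drops to a single bond, and C4-C9 drops from a triple bond to a double bond. What are you looking at on the left? One molecule is the diazo compound: C5 carries a hydrogen and a dimethylamide group, attached through its carbonyl carbon, and C5 is bonded to N3, which is bonded to the end nitrogen N1. You can see a formal plus charge on N3 and a formal minus charge on N1. The other molecule is the alkyne, with a hydrogen on its end carbon C9 and a difluoroethyl chain on C4, attached through a methylene carbon. And on the right? You can read a ring of five atoms, C5, N3, N1, C4 and C9, with no formal charges. C5 now has four single bonds: to N3, to C9, to the carbonyl carbon and to its hydrogen.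

Barriers are told in electronic energy, at B3LYP-D3(BJ)/def2-SVP; a barrier is counted from the separated molecules; the structures are the gas-phase ones throughout, and a solvent model is laid on them in single-point calculations. For this step a barrier of 18.1 kcal/mol in a conductor-like polarizable continuum model of acetonitrile stands beside one of 17.3 kcal/mol in the SMD (solvation model based on density) continuum model of acetonitrile: the change of model shifts the barrier by -0.8 kcal/mol. Looking at all 520 counted steps of this class, the same change of model shifts the barrier by -0.8 kcal/mol in the median, and by -1.3 kcal/mol to -0.2 kcal/mol in eight of ten; this step is one of the counted; it lies within that span. Turning to a further step of this class, to get the barrier in the SMD model of acetonitrile, take 0.8 kcal/mol off the one in the conductor-like model of acetonitrile, the margin being 0.6 kcal/mol, the span's greatest distance from the median; what the margin covers is the shift's spread among the counted steps, not a model's error; the margin of this class is larger than half of its median shift (0.6 kcal/mol against 0.8 kcal/mol): in eight of ten counted steps the barrier shifts the same way, by -1.3 kcal/mol at one end and -0.2 kcal/mol at the other. Put to this step, the rule gives 18.1 kcal/mol less 0.8 kcal/mol, or 17.3 kcal/mol: to the tenth the barrier computed in the SMD model of acetonitrile; with nothing taken off the gap would be 0.8 kcal/mol.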